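Each partner carries one group on an atom that reacts. In `CC[CH:8]=[N+:4]=[N-:2]` the carbon C8 bears an ethyl group and a hydrogen and is bonded to N4, and N2 is the terminal atom of the chain. In `COB(OC)[C:9]#[CH:5]` the boron with its two methoxy groups is attached to C9, while C5, at the other end of the triple bond, bears a hydrogen.

Two orientations are open to these partners. In the path named substituted carbon at nitrogen, C8-C5 forms and N2-C9 forms, which gives `CC[C@H:8]1[CH:5]=[C:9](B(OC)OC)[N:2]=[N:4]1`, with boron on the ring carbon bonded to N2. In the path named substituted carbon at carbon, C8-C9 forms and N2-C5 forms, which gives `CC[C@H:8]1[N:4]=[N:2][CH:5]=[C:9]1B(OC)OC`, with boron on the ring carbon bonded to C8. In both, C8-N4 drops to a single bond and C5-C9 ends as a double bond.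

The forecaster reasoned that C8 would be the nucleophilic end of the dipole and that N2 would be the weaker end. It reasoned that the empty orbital on boron would make the substituent an acceptor and that the remote carbon C5 would become the electrophilic site. That matching should put C8 onto C5 and leave N2 to close onto C9. The forecaster argued that a bond between the two substituted atoms C8 and C9 would cost extra. The forecaster expected that the substituted carbon at nitrogen path would have the lower barrier. The forecaster judged that boron would be a moderate acceptor and that the gap between the paths would be clear but not enormous.

Unless something else is named, an energy here is an electronic energy at ωB97M-V/def2-TZVP on geometries from B3LYP-D3(BJ)/def2-SVP in the gas phase, and a barrier is counted from the complex of the two partners. The blind forecast that the substituted carbon at nitrogen path would have the lower barrier holds: the barrier in electronic energy above the complex of the two partners at ωB97M-V/def2-TZVP//B3LYP-D3(BJ)/def2-SVP in the gas phase on the substituted carbon at nitrogen path, 14.5 kcal/mol, is lower than that on the substituted carbon at carbon path, 17.5 kcal/mol. As for the size of the separation, the blind forecast of 3.5 kcal/mol for the gap by which the substituted carbon at nitrogen path would lie below the other, both barriers taken in electronic energy above the complex of the two partners at ωB97M-V/def2-TZVP//B3LYP-D3(BJ)/def2-SVP in the gas phase, came out 0.5 kcal/mol too large, which counts as a hit.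

What do the two saddle points look like? At either transition state the reacting atoms form a ring of five atoms. By bond order is meant the Wiberg bond order in the IAO basis, at B3LYP-D3(BJ)/def2-SVP. Take the pairing of C8 with C5: the optimised saddle point has 2.13 Å for C8-C5 and 2.56 Å for N2-C9 at the transition state of the substituted carbon at nitrogen path. At the transition state of the substituted carbon at nitrogen path, N2-C9 is less advanced than C8-C5. The pairing of C8 with C9 gives a saddle point with 2.32 Å for C8-C9 and 2.16 Å for N2-C5 at the transition state of the substituted carbon at carbon path. N2-C5 and C8-C9 are about equally far along at the transition state of the substituted carbon at carbon path.

Set side by side in energy, the substituted carbon at nitrogen path is favoured over the substituted carbon at carbon path, of the paths computed: the barrier in electronic energy above the complex of the two partners at ωB97M-V/def2-TZVP//B3LYP-D3(BJ)/def2-SVP in the gas phase of the substituted carbon at carbon path lies 3.0 kcal/mol above that of the substituted carbon at nitrogen path.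

How evenly do the two new bonds develop at each saddle point? The synchronicity at the transition state of the substituted carbon at carbon path, 0.97, is larger than that at the transition state of the substituted carbon at nitrogen path, 0.66. And how far have they come? The mean share of their change in bond order that the two forming bonds have made at the transition state of the substituted carbon at nitrogen path, 25%, and that at the transition state of the substituted carbon at carbon path, 29%, are about the same. Where on the path do the saddle points stand? The transition state is early in both paths.

Beyond the saddle points lie the two closed rings. The reaction energy in electronic energy between the minima at the two ends of the path at ωB97M-V/def2-TZVP//B3LYP-D3(BJ)/def2-SVP in the gas phase on the substituted carbon at carbon path, -49.6 kcal/mol, is lower than that on the substituted carbon at nitrogen path, -48.3 kcal/mol.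

One further pair of barriers stands beside these. The pairing of C8 with C5 has a barrier on the substituted carbon at nitrogen path of 12.6 kcal/mol in electronic energy above the complex of the two partners at B3LYP-D3(BJ)/def2-SVP in the gas phase. The pairing of C8 with C9 has a barrier on the substituted carbon at carbon path of 15.5 kcal/mol in electronic energy above the complex of the two partners at B3LYP-D3(BJ)/def2-SVP in the gas phase.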